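The forecaster had the drawing to work from and nothing else: the structures of the two molecules, the bonds that change, the level of theory and the medium. It had no energy, no length and no charge from the calculation. Read from left to right, the step is this: `O=C1CC[N+:9](=[CH2:6])[N-:1]1.N#Cc1cccc([C:4]#[CH:8])c1>>N#Cc1cccc([C:4]2=[CH:8][CH2:6][N:9]3CCC(=O)[N:1]32)c1`.

As drawn, from left to right, this step is a 1,3-dipolar cycloaddition of an azomethine imine to an alkyne. Partner A is `[CH2:6]=[N+:9]1CCC(=O)[N-:1]1`, which bears N1, C6 and N9, and partner B is `[CH:8]#[C:4]c1cccc(C#N)c1`, which bears C4 and C8. In partner A, N9 carries the positive charge and a double bond to the methylene carbon C6, and its neighbour N1 carries the negative charge and is bonded to the ring carbonyl carbon. In partner B, C8 is the terminal alkyne carbon with its hydrogen, and C4 carries the aryl ring with the cyano group in the meta position. Two bonds form, C6-C8 and N1-C4. C6-N9 drops to a single bond, and the triple bond C8-C4 drops to a double bond, so a new ring closes through N1 and N9, fused to the old one.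

The forecaster reasoned that the highest filled orbital of partner B should be largest at C8. It reasoned that the lowest empty orbital of partner A should be largest at C6, and that C6-C8 would carry the main attraction. The forecaster expected N1-C4 to trail at the internal carbon C4, which it thought less polarised and harder to reach. It pictured C6-C8 as the shorter contact at the transition state. The forecaster reasoned that the ring carbonyl should spread the charge on N1 and temper partner A. It thought the cyano group would help only slightly from its meta position. It argued that partner B would have to begin bending a linear unit, and that this would cost the alkyne some reactivity. The forecaster reasoned that the product would keep a double bond, and that the release of energy should stay moderate. It concluded that the transition state should sit in the central region of the path. The forecaster inferred a barrier height above the complex from these points, and it judged a length for each forming bond.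

Now the calculation, which locates a saddle point with a single imaginary frequency of 373i cm-1. Start with the contact at the terminal carbon. The optimised structure has C6-C8 measuring 2.11 Å at the transition state. The forecast of 2.20 Å for C6-C8 was 0.09 Å too long, which counts as a hit. Next is the contact at the aryl-bearing carbon. The same saddle point shows N1-C4 measuring 2.51 Å, and there the forecast of 2.50 Å for N1-C4 was 0.01 Å too short, which counts as a hit. The finished ring shows C6-C8 measuring 1.51 Å at the product end of the path and N1-C4 measuring 1.40 Å.

Lengths give one view of the saddle point, and bond orders give another. The charges are IAO charges and the bond orders are of Wiberg's kind, in the IAO basis, at B3LYP-D3(BJ)/def2-SVP. The forming bonds stand at a bond order of 0.38 for C6-C8 at the transition state and a bond order of 0.17 for N1-C4. The drawn multiple bonds at the reacting atoms stand at a bond order of 1.38 for C6-N9 and a bond order of 2.47 for C8-C4. C6-C8 has made 37% of its change in bond order, and N1-C4 has made 16% of its change in bond order. The two forming bonds have made 26% of their change in bond order on average. The blind forecast that the transition state would be central does not hold: the transition state is early.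

As for the course of the bonds, along the path the bonds change in one stage, and along the path N1-C4 lags behind C6-C8. The motion over the saddle point tells the same kind of thing from another side: of the stretching of the two forming bonds in the imaginary mode, C6-C8 makes up 86%. Across the pair, partner A has given up 0.04 e of charge at the transition state, and partner B has taken up 0.04 e of charge at the transition state.

Now the energies. The setting, unless another is named: electronic energy, ωB97M-V/def2-TZVP//B3LYP-D3(BJ)/def2-SVP, the gas phase, with a barrier measured from the complex of the two partners. Pulling the partners out of shape has a price: the electronic distortion energy of partner A at B3LYP-D3(BJ)/def2-SVP in the gas phase, 10.7 kcal/mol, is larger than that of partner B, 8.6 kcal/mol. Set against that cost stands an electronic interaction energy of -17.3 kcal/mol between the two distorted partners at the transition state at B3LYP-D3(BJ)/def2-SVP in the gas phase.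

The climb itself remains. On the geometries optimised at B3LYP-D3(BJ)/def2-SVP, the saddle point's and those of the minima on both sides, the barrier in electronic energy above the complex of the two partners in the gas phase comes to 12.4 kcal/mol at B3LYP-D3(BJ)/def2-SVP, 14.8 kcal/mol at M06-2X/6-31G(d), 17.4 kcal/mol at M06-2X/def2-TZVP, 12.5 kcal/mol at PBE0-D3(BJ)/def2-TZVP and 16.5 kcal/mol at ωB97M-V/def2-TZVP. The blind forecast of 16.0 kcal/mol for the barrier in electronic energy above the complex of the two partners at ωB97M-V/def2-TZVP//B3LYP-D3(BJ)/def2-SVP in the gas phase was 0.5 kcal/mol too low, which counts as a hit.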